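Look at what the drawing puts on and next to the reacting atoms: `C[S@:8](=O)[O:5][CH2:9][C:7](c1ccncc1)=[CH2:4]>>C[S@@:8](=O)([CH2:4][C:7](c1ccncc1)=[CH2:9])=[O:5]`. The step drawn here, read from left to right, is a [2,3] rearrangement of an allyl sulfinate to an allyl sulfone. What do you find on the left? S8 has three neighbours: a methyl group, an oxygen that carries no label, and O5. From O5 you walk to the methylene carbon C9, and from C9 to C7. C7 bears a pyridine ring, joined through the carbon opposite the ring nitrogen, and it is double-bonded to the methylene end C4. You can read C4, C7 and C9 as one three-carbon unit, with C7 in the middle. And on the right? S8 has four neighbours: the methyl group, the unlabelled oxygen, O5 and C4. O5 is bound to S8 alone, as a second double-bonded oxygen. C4 is a methylene carbon lying between S8 and C7, while C9 is a terminal methylene on C7. Which bonds change? C4-S8 forms and C9-O5 breaks. O5-S8 rises to a double bond. C7-C9 rises to a double bond, and C4-C7 drops to a single bond.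

Each reaction energy is taken between the reactant and the product, each at its lowest located minimum; both levels are run on one set of geometries, from B3LYP-D3(BJ)/def2-SVP; all energies are electronic energies in the gas phase. This step's reaction energy is 4.1 kcal/mol at B3LYP-D3(BJ)/def2-SVP and -10.5 kcal/mol at ωB97M-V/def2-TZVP; the shift is -14.6 kcal/mol; so the reaction energy changes sign with the level. Over 97 counted steps of this class, the shift has a median of -14.6 kcal/mol, eight of ten from -15.5 kcal/mol to -13.5 kcal/mol; among those counted, this step lies inside that span. With a further step of this class in hand, its reaction energy at B3LYP-D3(BJ)/def2-SVP less 14.6 kcal/mol stands for the one at ωB97M-V/def2-TZVP, give or take 1.1 kcal/mol, that span's farthest reach from its median; that margin is on the change of level alone. On this step 4.1 kcal/mol less 14.6 kcal/mol gives -10.5 kcal/mol, which is the value computed at ωB97M-V/def2-TZVP to the tenth.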